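The hydroxymethyl member is `O=c1o[cH:5][cH:6][cH:8][c:2]1C(F)(F)F.OC[C:7]#[CH:1]>>O=C1O[C@H:5]2[CH:6]=[CH:8][C@:2]1(C(F)(F)F)[CH:1]=[C:7]2CO`, and the hydrogen member is `O=c1o[cH:5][cH:6][cH:8][c:2]1C(F)(F)F.[CH:1]#[CH:7]>>O=C1O[C@H:5]2[CH:6]=[CH:8][C@:2]1(C(F)(F)F)[CH:1]=[CH:7]2`. As drawn, from left to right, either reaction is a Diels-Alder reaction of a 2-pyrone with an alkyne.

Both members start from the same pyrone, a six-membered ring of five carbon atoms and one oxygen atom that carries a carbonyl group. In this ring the carbonyl carbon stands between the ring oxygen and C2, and C2 bears a trifluoromethyl group. C5 is bonded to the ring oxygen, and C6 and C8 link C5 to C2; each of these three atoms carries one hydrogen. The diene runs from C5 through C6 and C8 to C2. In both members the partner is a terminal alkyne, with a triple bond between C1 and C7 and a hydrogen on C1. Two bonds form in either reaction, C2-C1 and C5-C7, and none breaks as drawn. C6-C5 and C2-C8 drop to single bonds, C8-C6 rises to a double bond, and C1-C7 becomes a double bond. The one group that is changed stands on C7: the hydroxymethyl member has a hydroxymethyl group there, the hydrogen member a hydrogen atom. C7 is itself a reacting atom, one end of the new bond C5-C7. Each product is a bridged bicyclic lactone with C2 and C5 as bridgeheads. Three two-atom bridges link them: the ring oxygen with the carbonyl carbon, C6 with C8, and C7 with C1. The trifluoromethyl group stands on bridgehead C2.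

A gap is called only where it is larger than 1.0 kcal/mol; either member's barrier starts from the separated molecules; the numbers compared are electronic energies at B3LYP-D3(BJ)/def2-SVP; no structure is optimised anew in the solvent model: the geometries are the gas-phase ones. In the gas phase the calculation gives 15.0 kcal/mol for the hydroxymethyl member and 17.9 kcal/mol for the hydrogen member; the hydroxymethyl member's is the lower by 2.9 kcal/mol. The hydroxymethyl member comes to a barrier of 17.1 kcal/mol in a conductor-like polarizable continuum model of acetonitrile, the hydrogen member to one of 19.5 kcal/mol: the hydroxymethyl member has the lower barrier, by 2.4 kcal/mol. The barriers move by +2.1 kcal/mol for the hydroxymethyl member and by +1.6 kcal/mol for the hydrogen member between the gas phase and the conductor-like model of acetonitrile; the gap, the hydrogen member's barrier less the hydroxymethyl member's, goes from +2.9 kcal/mol to +2.4 kcal/mol: a move of 0.5 kcal/mol. With 533 pairs of 315 reactions of this class counted, the same change of medium moves a barrier by 1.2 kcal/mol in the median and a pair's gap by 0.5 kcal/mol, sizes without sign; eight of ten gaps move by 0.9 kcal/mol or less; where the gap is called in the gas phase, in 344 pairs, the order holds in the conductor-like model of acetonitrile in 308, turns in none and is too close to call in 36; this pair is among those counted. If a further pair of this class is in question, what the gap is in the gas phase serves as the estimate in the conductor-like model of acetonitrile, and eight of ten stay within 0.9 kcal/mol of that; a barrier by itself moves by 1.2 kcal/mol in the median, at least twice as far as a gap (0.5 kcal/mol); none of these numbers says how accurate the continuum model is. The gap of this pair moves by 0.5 kcal/mol, which lies within the 0.9 kcal/mol that covers eight cases of ten; and the order stands: the lower barrier is the hydroxymethyl member's in the gas phase and in the conductor-like model of acetonitrile.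

How often such an estimate holds was counted on some computed cases of the class; for further cases it may hold less often.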